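`[F:3][C:6][F:7].CC(C)(c1cccc(Cl)c1)[C:1]#[CH:2]`

Two bonds have to be made, C6-C2 and C6-C1, in this reaction: `[F:3][C:6][F:7].CC(C)(c1cccc(Cl)c1)[C:1]#[CH:2]>>CC(C)(c1cccc(Cl)c1)[C:1]1=[CH:2][C@@:6]1([F:3])[F:7]`. The step drawn here, read from left to right, is an addition of a singlet carbene to an alkyne (a cyclopropene forms).

The carbene partner is `[F:3][C:6][F:7]`, difluorocarbene, a molecule of three atoms. Its reacting atom, C6, has two bonds in the drawing, one to F3 and one to F7, and nothing else attached. The alkyne partner is `[CH:2]#[C:1]C(C)(C)c1cccc(Cl)c1`. Its triple bond runs between C1 and C2, at the end of the carbon chain. C2 is the terminal carbon and carries one hydrogen. C1 carries no hydrogen; its other neighbour is a quaternary carbon, which holds two methyl groups and a benzene ring. That ring has a chlorine atom in the meta position relative to the quaternary carbon. The methyl groups, the ring and the chlorine are drawn the same on both sides of the arrow. No atom in any of the three structures is drawn with a formal charge.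

Both new bonds end on the same carbon, C6, which links to each end of the alkyne. No bond has to break outright. C2-C1 drops from the triple bond of the alkyne to a double bond, and those two atoms stay joined. C1, C2 and C6 now make a closed ring of three atoms, so the product is `CC(C)([C:1]1=[CH:2][C:6]1([F:3])[F:7])c1cccc(Cl)c1`. In it, C6 bears F3 and F7 and has two ring bonds, C2 keeps its hydrogen, and C1 keeps the quaternary carbon.

Electronic energies in the gas phase, barriers from the separated molecules; both levels on geometries from B3LYP-D3(BJ)/def2-SVP. +2.9 kcal/mol: by so much this step's barrier moves from B3LYP-D3(BJ)/def2-SVP, 5.7 kcal/mol, to B3LYP-D3(BJ)/def2-TZVP, 8.6 kcal/mol. For that change the class's median is +2.9 kcal/mol over 35 steps computed alike; eight of ten lie between +2.4 kcal/mol and +3.5 kcal/mol; this step lies inside that span. A next step of this class computed alike: its barrier at B3LYP-D3(BJ)/def2-SVP plus the class's median, give or take 0.6 kcal/mol, is what to expect at B3LYP-D3(BJ)/def2-TZVP: it held in eight of ten or more of these steps. On this step itself 5.7 kcal/mol with the median added gives 8.6 kcal/mol, 0.0 kcal/mol from the 8.6 kcal/mol at B3LYP-D3(BJ)/def2-TZVP: within that allowance; with nothing added the two barriers lie 2.9 kcal/mol apart; this step is one of the 35 steps counted.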